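`N[CH:1]1[C:9](=O)[O:2][C:7]1=O`

Two bonds have to break in this step, C1-C7 and C9-O2, and no new bond forms between atoms that were apart. The starting compound `NC1C(=O)OC1=O`, written with labels as `N[CH:1]1[C:9](=O)[O:2][C:7]1=O`, is a ring of four atoms as drawn: C1, which carries the amino group, is joined to both carbonyl carbons, C9 and C7, and O2 bridges these two. Cutting C1-C7 and C9-O2 divides the ring into two fragments. In one fragment C1-C9 rises to a double bond, giving `N[CH:1]=[C:9]=O`. In the other C7-O2 rises to a double bond, giving `O=[C:7]=[O:2]`. At the saddle point the reacting atoms C1, C9, O2 and C7 form a ring of four atoms.

The saddle point and the minima on both sides of it were optimised at B3LYP-D3(BJ)/def2-SVP in the gas phase; every other level discussed below is a single point on those geometries. What this case can show is limited to these levels and this one saddle point. Two questions are open. By how much does the barrier differ when one of the other levels replaces the one used for the geometries? And how high is the barrier at each level?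

A convention is needed at this point: what follows is electronic energy at B3LYP-D3(BJ)/def2-SVP in the gas phase wherever nothing else is named, with each barrier counted from the minimum at the reactant end of the path.

The shifts are taken in turn, beginning with the level that keeps the basis set of the geometry optimisation. For this case, set against B3LYP-D3(BJ)/def2-SVP, B3LYP/def2-SVP//B3LYP-D3(BJ)/def2-SVP moves the barrier, counted from the minimum at the reactant end of the path, by 0.5 kcal/mol, which counts as about the same, both in electronic energy in the gas phase. The next level differs in both parts of its name, and here, set against B3LYP-D3(BJ)/def2-SVP, M06-2X/def2-TZVP//B3LYP-D3(BJ)/def2-SVP raises the barrier, counted from the minimum at the reactant end of the path, by 3.6 kcal/mol, both in electronic energy in the gas phase. For the remaining level, set against B3LYP-D3(BJ)/def2-SVP, ωB97M-V/def2-TZVP//B3LYP-D3(BJ)/def2-SVP raises the barrier, counted from the minimum at the reactant end of the path, by 3.9 kcal/mol, both in electronic energy in the gas phase.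

With the shifts stated, the barriers themselves can be set out in the same order of levels. According to the calculation, on the geometries optimised at B3LYP-D3(BJ)/def2-SVP, the saddle point's and those of the minima on both sides, the barrier in electronic energy above the minimum at the reactant end of the path in the gas phase comes to 28.5 kcal/mol at B3LYP-D3(BJ)/def2-SVP, 29.0 kcal/mol at B3LYP/def2-SVP, 32.1 kcal/mol at M06-2X/def2-TZVP and 32.4 kcal/mol at ωB97M-V/def2-TZVP.

How do the two ends of the path compare in energy? At the level of the geometries the computed result is a 1.8 kcal/mol reaction energy in electronic energy between the minima at the two ends of the path at B3LYP-D3(BJ)/def2-SVP in the gas phase. The single point that comes next in the order yields a 1.4 kcal/mol reaction energy in electronic energy between the minima at the two ends of the path at B3LYP/def2-SVP//B3LYP-D3(BJ)/def2-SVP in the gas phase. The third level in the series returns a 1.3 kcal/mol reaction energy in electronic energy between the minima at the two ends of the path at M06-2X/def2-TZVP//B3LYP-D3(BJ)/def2-SVP in the gas phase. The series closes with a 3.4 kcal/mol reaction energy in electronic energy between the minima at the two ends of the path at ωB97M-V/def2-TZVP//B3LYP-D3(BJ)/def2-SVP in the gas phase.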